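Both reactions start from the same nitrone, `[CH2:1]=[N+:9]([O-:3])C(C)(C)C`. A tert-butyl group sits on N9, C1 is a bare methylene end, and O3 carries the formal negative charge. Its partner is a terminal alkyne, `[CH:5]#[C:7]C` in the methyl member and `[CH:5]#[C:7]OC` in the methoxy member. C5 carries a hydrogen in both, and C7 carries the group that varies. The new bonds are C1-C7 and O3-C5, so the varied group stands directly on an atom that gains a bond. C1-N9 drops to a single bond, C5-C7 drops from a triple to a double bond, and a ring of five atoms closes, giving `CC1=CON(C(C)(C)C)C1` and `COC1=CON(C(C)(C)C)C1`.

What should the group on C7 do to this mode of addition? The forecaster reasoned that methoxy on C7 would make C5 the nucleophilic end of the alkyne and leave C7 comparatively poor in electrons. It reasoned that the nucleophilic O3 would then be sent to a nucleophilic C5 and the electrophilic C1 to C7. The forecaster thought that both new bonds would pair ends of like character. A methyl group was thought to polarize the alkyne only weakly. The forecaster expected the mismatch to penalize the methoxy member and the methyl member to have the lower barrier by a definite gap.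

Unless something else is named, an energy here is an electronic energy at ωB97M-V/def2-TZVP on geometries from B3LYP-D3(BJ)/def2-SVP in the gas phase, and a barrier is counted from the separated molecules. Concerning the order of the two members, the blind forecast that the methyl member would have the lower barrier does not hold: the barrier in electronic energy above the separated molecules at ωB97M-V/def2-TZVP//B3LYP-D3(BJ)/def2-SVP in the gas phase for the methyl member, 16.2 kcal/mol, is higher than that for the methoxy member, 13.7 kcal/mol. The blind forecast of 2.0 kcal/mol for the gap by which the methyl member would lie below the other, both barriers taken in electronic energy above the separated molecules at ωB97M-V/def2-TZVP//B3LYP-D3(BJ)/def2-SVP in the gas phase, came out 4.5 kcal/mol too large. Read from the methyl member to the methoxy member, the barrier in electronic energy above the separated molecules at ωB97M-V/def2-TZVP//B3LYP-D3(BJ)/def2-SVP in the gas phase of the methoxy member lies 2.5 kcal/mol below that of the methyl member.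

Now the transition states. Bond orders are Wiberg bond orders in the IAO basis, at B3LYP-D3(BJ)/def2-SVP. The group sits on C7, the carbon that bonds to C1, and O3-C5 forms at the terminal carbon C5. How far has each of these new bonds come in each member? The two members are about the same in the mean share of their change in bond order that the two forming bonds have made, the share of its change in bond order that C1-C7 has made and the share of its change in bond order that O3-C5 has made, all at the transition state. Where on the path do the two saddle points lie? The transition state is early in both members.

How evenly do C1-C7 and O3-C5 change within one member? The synchronicity at the transition state of the methyl member, 0.91, is larger than that at the transition state of the methoxy member, 0.83.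

Where does the step end? The reaction energy in electronic energy between the separate, relaxed molecules of the two sides at ωB97M-V/def2-TZVP//B3LYP-D3(BJ)/def2-SVP in the gas phase for the methyl member, -47.1 kcal/mol, is higher than that for the methoxy member, -53.5 kcal/mol.

What of the level that supplied the geometries? The barrier in electronic energy above the separated molecules at B3LYP-D3(BJ)/def2-SVP in the gas phase for the methoxy member, 8.7 kcal/mol, is lower than that for the methyl member, 11.3 kcal/mol.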